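In the reaction `COc1ccccc1[C:2]1=[C:8](Cl)[CH2:1][C:9](=[O:7])[CH2:4]1>>COc1ccccc1[C:2]([C:8](Cl)=[CH2:1])=[CH2:4].[C-:9]#[O+:7]`, the carbonyl carbon C9 of the ketone is bonded to two methylene carbons, C1 and C4. C1 is also bonded to C8, which carries a chlorine atom, and C4 is also bonded to C2, which carries an ortho-methoxyphenyl group. The step drawn here, read from left to right, is a cheletropic loss of carbon monoxide from a cyclic ketone to a diene. The reactant `COc1ccccc1[C:2]1=[C:8](Cl)[CH2:1][C:9](=[O:7])[CH2:4]1` has a five-membered carbon ring made of C9, C1, C8, C2 and C4, with one ring double bond, between C2 and C8, and the oxygen atom O7 attached to C9 outside the ring. The product side holds two molecules. One is the open-chain diene `[CH2:1]=[C:8](Cl)[C:2](=[CH2:4])c1ccccc1OC`, whose four-carbon backbone runs C1, C8, C2, C4, with C1 and C4 as its methylene ends. The other is carbon monoxide `[C-:9]#[O+:7]`, made of C9 and O7 alone and drawn with a negative formal charge on C9 and a positive formal charge on O7. Two bonds break, C1-C9 and C4-C9, and these are the two ring bonds of the carbonyl carbon. No bond appears between atoms that are unbonded in the ketone. C1-C8, a single bond in the ketone, rises to a double bond in the diene. C2-C4 also rises to a double bond. C8-C2, the ring double bond, drops to a single bond. C9-O7 is drawn double in the ketone and triple in carbon monoxide. Of the two new double bonds, C1-C8 has the chlorine atom at its C8 end and C2-C4 has the aryl group at its C2 end. By reaction energy is meant the difference between the separate, relaxed molecules of the two sides; the geometries come from B3LYP-D3(BJ)/def2-SVP and stay the same at both levels; electronic energies in the gas phase are used throughout. From B3LYP/def2-SVP to B3LYP-D3(BJ)/def2-SVP this step's reaction energy goes from 30.0 kcal/mol to 32.8 kcal/mol: the reaction energy shifts by +2.8 kcal/mol. In this class, with 454 steps counted, the median shift is +3.7 kcal/mol and eight of ten fall between +2.7 kcal/mol and +4.2 kcal/mol; among those counted, this step lies inside that span. For a further step in this class, the class's rule gives its reaction energy at B3LYP-D3(BJ)/def2-SVP as the one at B3LYP/def2-SVP plus 3.7 kcal/mol, allowing 1.0 kcal/mol, that span's farthest reach from its median; such a margin covers the move from one level to the other and says nothing of the error left at the second. Worked on this step, 30.0 kcal/mol plus 3.7 kcal/mol makes 33.7 kcal/mol, where B3LYP-D3(BJ)/def2-SVP gives 32.8 kcal/mol, a gap of 0.9 kcal/mol, inside the margin. With the geometries unchanged, a better level, ωB97M-V/def2-TZVP, gives this step a reaction energy of +26.8 kcal/mol.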